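`C1[C@@H](Cc2ccc(F)cc2)CN(CC1)[CH2:7][C@@H:5]1[CH2:8][N:3](C(=O)C(C)C)[CH2:4][CH2:6][C@H:2]1[NH:1]C(Nc1sc(C(=O)C)c(n1)C)=O`

The part that moves is the ring C6-C4-N3-C8-C5-C2 in this molecule: `C1[C@@H](Cc2ccc(F)cc2)CN(CC1)[CH2:7][C@@H:5]1[CH2:8][N:3](C(=O)C(C)C)[CH2:4][CH2:6][C@H:2]1[NH:1]C(Nc1sc(C(=O)C)c(n1)C)=O`. No bond forms or breaks: this is a piperidine ring leaving its chair. Look at what hangs on it: N3 carries an isobutyryl group, C2 carries N1 of the urea that runs out to the thiazole with its acetyl and methyl groups, and C5, bonded to C2, carries C7, the methylene leading to the second piperidine and its fluorobenzyl arm. The neural network potential OrbMol v2 produced both geometries and energies. The drawing leaves a few things open for us. Which chair does the ring start from, and where does it go? How deep is the pucker along the way, and how do the bonds around N3 sit? What does the trip cost? The chair is the one in which C7 on C5 is equatorial and N1 on C2 is equatorial. The ring sets out as a chair and finishes as a boat-like form. In the chair the total pucker of the ring is 0.56 Å, at the saddle point 0.61 Å, in the boat-like form 0.75 Å. The total of the bond angles around N3 is about 360° in the chair, 360° in the transition structure and about 360° in the boat-like form. The potential approximates ωB97M-V in def2-TZVPD. Now for the energies of this step. Counting starts at the starting minimum, with gas-phase electronic energy. Leaving the chair takes an 8.4 kcal/mol barrier. A single starting conformer stands behind the barrier. The step ends 6.0 kcal/mol above its start. The boat-like form then needs 2.4 kcal/mol for the reverse step. Other ways out of this chair, and the other chair, were not computed.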